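The step is drawn as `COC(=O)[C:7]1=[C:9](c2ccc(C#N)cc2)[CH2:1][C:6](=[O:3])[CH2:4]1>>COC(=O)[C:7]([C:9](c1ccc(C#N)cc1)=[CH2:1])=[CH2:4].[C-:6]#[O+:3]`. The step drawn here, read from left to right, is a cheletropic loss of carbon monoxide from a cyclic ketone to a diene.

On the reactant side stands one molecule, `COC(=O)[C:7]1=[C:9](c2ccc(C#N)cc2)[CH2:1][C:6](=[O:3])[CH2:4]1`, a five-membered cyclic ketone. Its carbonyl carbon C6 carries O3 and is bonded within the ring to two methylene carbons, C1 and C4. The remaining two ring atoms, C7 and C9, are joined by the ring's carbon-carbon double bond. C7 is next to C4 and bears a methyl ester group; C9 is next to C1 and bears a phenyl ring with a cyano group in the para position. The two methylene carbons are therefore different as drawn, one beside the ester-bearing carbon and the other beside the aryl-bearing carbon.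

On the product side stand two molecules. The first is the open-chain diene `[CH2:4]=[C:7]([C:9](=[CH2:1])c1ccc(C#N)cc1)C(=O)OC`, whose two methylene ends are C1 and C4. The second is carbon monoxide, `[C-:6]#[O+:3]`, made up of C6 and O3. C1-C6 breaks and C4-C6 breaks, and both of these bonds end at C6. No bond forms between atoms that were unbonded in the reactant. C1-C9 rises to a double bond, C7-C4 rises to a double bond, and C9-C7 drops to a single bond. C6-O3 is drawn as a double bond in the ketone and as a triple bond in the small product, where C6 has a formal negative charge and O3 a formal positive charge.

Both reaction energies are taken between the separate, relaxed molecules of the two sides, the reactant side's energy being taken off the product side's; a single level serves throughout, B3LYP-D3(BJ)/def2-SVP in the gas phase, for geometries and harmonic frequencies too; in this class one molecule becomes two; 298.15 K, every species an ideal gas at 1 atm. This step has an electronic reaction energy of 32.6 kcal/mol; in free energy it stands at 17.9 kcal/mol: a correction of -14.7 kcal/mol. One molecule ends as two, so vibration has turned into free motion: the entropy term alone comes to -12.1 kcal/mol; the remaining -2.6 kcal/mol of the correction comes from zero-point energy and thermal enthalpy. Across all classes, over 8,144 computed steps in which one molecule becomes two (none larger than 24 non-hydrogen atoms), the correction has a median of -15.1 kcal/mol, and four in five lie between -17.1 kcal/mol and -13.3 kcal/mol; a step of an unknown class can go by this: take 15.1 kcal/mol off its electronic reaction energy, give or take 2.0 kcal/mol. That margin comes from the steps counted, most of which lose a small molecule, and does not hold for every class: many steps that split a molecule take off about 18 kcal/mol. Within the class, over 454 counted steps, the correction has its median at -14.8 kcal/mol; -15.3 kcal/mol to -14.1 kcal/mol holds four of five; the step told here stands inside that range. The finer rule puts the reaction energy in free energy of a further step of the class at its electronic reaction energy less 14.8 kcal/mol, margin 0.7 kcal/mol (how far that range reaches from its median); what the margin covers is the correction's spread, not the error of a reaction energy. On this step, by the count of molecules alone, 32.6 kcal/mol less 15.1 kcal/mol gives 17.5 kcal/mol, 0.4 kcal/mol from the computed 17.9 kcal/mol: inside the count's margin of 2.0 kcal/mol. With the class known, 32.6 kcal/mol less 14.8 kcal/mol comes to 17.8 kcal/mol, which leaves 0.1 kcal/mol to the computed 17.9 kcal/mol, inside the class's margin of 0.7 kcal/mol; of the two the class's rule lands nearer. B3LYP-D3(BJ)/def2-SVP puts this step's electronic reaction energy too high: on the same geometries ωB97M-V/def2-TZVP gives +25.6 kcal/mol.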